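How close can a forecast made from the structures alone come to the calculation for this reaction?

Let us begin with what the forecaster could see, and what not. It had the drawing, with labels on the reacting atoms: `C[Se][C@H]1C[C@H:6]2[C:8](=O)[O:5][C@@H:1]1[CH:3]=[CH:4]2>>O=[C:8]=[O:5].C[Se][C@H]1C[CH:6]=[CH:4][CH:3]=[CH:1]1`. It also knew which bonds change, the level and the medium. It had no number of the calculation, neither a length nor an energy.

Read the left side with me. A six-membered carbon ring forms the frame. A bridge of two atoms, C8 and O5, spans that frame and joins C6 to C1. C8 carries a carbonyl oxygen, and O5 stands between C8 and C1. C3 and C4 share the one carbon-carbon double bond, with C4 bonded to C6 and C3 bonded to C1. The methylseleno group sits on the saturated ring carbon next to C1. On the right side the bridge has left as carbon dioxide. The frame is still a six-membered carbon ring, now with two double bonds. So C6-C8 and C1-O5 break, C6-C4 and C3-C1 rise to double bonds, C4-C3 drops to a single bond, and O5-C8 rises to a double bond.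

As drawn, from left to right, this step is a retro-Diels-Alder loss of carbon dioxide from the bicyclic adduct of a 2-pyrone and an alkene.

The forecaster pictured the two breaking bonds as unequal. The forecaster thought that C1-O5 would be helped along by the lone pairs on O5 and by allylic character developing at C1. It reasoned that C6-C8 would be stretched further in absolute terms. It argued that carbon-carbon bonds were longer to begin with. It pictured the departing carbon dioxide as still bent and bonded at C8. The carbon-oxygen distance at the transition state would then stay the shorter of the two. The forecaster reasoned that the release of carbon dioxide and the new conjugated diene would make the step strongly exothermic. It concluded that the transition state would lie midway between the reactant and the separated products. The forecaster thought that the barrier would be accessible on heating.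

Now to the calculated path. The path runs in one stage, through a saddle point with a single imaginary frequency of 504i cm-1.

Start with the carbon-carbon bridge bond. The path opens with a C6-C8 distance of 1.53 Å at the reactant end of the path and comes to a C6-C8 distance of 1.77 Å at the transition state. The forecast of 2.30 Å for C6-C8 was 0.53 Å too long.

The carbon-oxygen bridge bond is next. Its geometry runs from a C1-O5 distance of 1.45 Å at the reactant end of the path to a C1-O5 distance of 2.20 Å at the transition state. The forecast of 2.05 Å for C1-O5 was 0.15 Å too short, which counts as a hit.

How far has each bond come along its change? For this question, bond orders are Wiberg bond orders in the IAO basis and charges are IAO charges, at B3LYP-D3(BJ)/def2-SVP. The saddle point has C6-C8 with a bond order of 0.61 at the transition state and C1-O5 with a bond order of 0.26. The ring shows C6-C4 with a bond order of 1.25, C3-C1 with a bond order of 1.42 and C4-C3 with a bond order of 1.46. The departing unit holds O5-C8 with a bond order of 1.49. C6-C8 stands at 35% of its change in bond order, and C1-O5 stands at 71% of its change in bond order. On average the two breaking bonds stand at 53% of their change in bond order, with a synchronicity of 0.66 at the transition state. At the transition state, C6-C8 is less advanced than C1-O5. Of the stretching of the two breaking bonds in the imaginary mode, C6-C8 makes up 61%. The blind forecast that the transition state would be central holds: this is a central transition state.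

That leaves the energy of the step. Barriers are counted from the minimum at the reactant end of the path; unless something else is named they are given in electronic energy, in the gas phase, at ωB97M-V/def2-TZVP//B3LYP-D3(BJ)/def2-SVP. The step as a whole comes with a -8.7 kcal/mol reaction energy in electronic energy between the minima at the two ends of the path at ωB97M-V/def2-TZVP//B3LYP-D3(BJ)/def2-SVP in the gas phase. The climb to the saddle point comes out as a barrier in electronic energy above the minimum at the reactant end of the path at ωB97M-V/def2-TZVP//B3LYP-D3(BJ)/def2-SVP in the gas phase that comes to 39.1 kcal/mol. The blind forecast of 32.0 kcal/mol for the barrier in electronic energy above the minimum at the reactant end of the path at ωB97M-V/def2-TZVP//B3LYP-D3(BJ)/def2-SVP in the gas phase was 7.1 kcal/mol too low.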